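How do I work through this step from nothing but the structures, and what barrier goes with it?

Start from the drawn reaction and look at which groups sit on the reacting atoms: `C[N-:2][N+:7]#[C:3]C(F)(F)F.CO[C@@H](C)[CH:6]=[O:8]>>CO[C@@H](C)[C@H:6]1[N:2](C)[N:7]=[C:3](C(F)(F)F)[O:8]1`. The step drawn here, read from left to right, is a 1,3-dipolar cycloaddition of a nitrile imine to a carbonyl group.

One molecule is the nitrile imine. A methyl group sits on N2, the atom with the formal negative charge. N2 is singly bonded to N7, which has the formal positive charge, and N7 is triply bonded to C3. C3 carries a trifluoromethyl group.

The partner is an aldehyde, with C6 doubly bonded to O8. C6 bears one hydrogen, and next to it stands a stereocentre carrying a methoxy group, a methyl group and a hydrogen. None of the bonds at that stereocentre is among those that change.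

Now the bonds between the labelled atoms. Two bonds form. C3-O8 is a new bond, joining the carbon that bears the trifluoromethyl group to the carbonyl oxygen. N2-C6 is a new bond, joining the nitrogen that bears the methyl group to the carbonyl carbon. C3-N7 drops to a double bond from the triple bond of the nitrile imine. O8-C6 drops to a single bond. At the saddle point the reacting atoms N2, N7, C3, O8 and C6 form a ring of five atoms.

The product is a five-membered ring closed by the two new bonds, and it carries no formal charges. C3 now bears O8 beside its trifluoromethyl group, and C6, bonded to both O8 and N2, is a new stereocentre as drawn.

Gas phase, electronic energies, barriers from the separated molecules; the geometries come from B3LYP-D3(BJ)/def2-SVP. -7.3 kcal/mol: by so much this step's barrier moves from B3LYP/def2-SVP, 10.8 kcal/mol, to B3LYP-D3(BJ)/def2-SVP, 3.5 kcal/mol. That move has a median of -6.5 kcal/mol in its class (35 steps computed alike) and runs from -8.2 kcal/mol to -4.3 kcal/mol in eight of ten: this step lies inside that span. In eight of ten or more of these steps the class's median, added to the barrier at B3LYP/def2-SVP, gave the barrier at B3LYP-D3(BJ)/def2-SVP to within 2.2 kcal/mol: on a next step of the class computed alike allow for that much. For this step the sum is 4.3 kcal/mol and the barrier at B3LYP-D3(BJ)/def2-SVP 3.5 kcal/mol: 0.8 kcal/mol apart, within the allowance; with nothing added the two barriers lie 7.3 kcal/mol apart; this step is one of the 35 steps counted.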